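Student: What happens to the bonds in this step, and how high is the barrier?

Tutor: Let us begin with the drawing, and read it one atom at a time: `CC[N-:7]/[N+:4](C)=[N:2]/C.C1C[CH:6]=[CH:3]O1>>CC[N:7]1[N:4](C)[N:2](C)[C@H:3]2OCC[C@@H:6]12`. On the left stands `CC[N-:7]/[N+:4](C)=[N:2]/C`, a chain of three nitrogens. N7 at one end carries an ethyl group and the formal negative charge. N4 in the middle carries a methyl group and the formal positive charge. N2 at the other end carries a methyl group and is joined to N4 by a double bond. The second molecule, `[CH:6]1=[CH:3]OCC1`, is a five-membered ring with one oxygen, and its double bond joins C3 and C6. Each of these two carbons carries one hydrogen. The ring oxygen is bonded to C3, and a ring methylene group is bonded to C6.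

The step drawn here, read from left to right, is a 1,3-dipolar cycloaddition of an azimine to an alkene.

Now compare the two sides of the drawing. N2-C3 forms and N7-C6 forms, so a new ring closes through N2, N4, N7, C6 and C3. That ring has five atoms and shares C3 and C6 with the oxygen ring. C3-C6 drops to a single bond, and N2-N4 drops to a single bond too. The formal charges on N7 and N4 are gone on the right, and all three nitrogens keep their ethyl or methyl groups.

Two conventions belong here. The level is B3LYP-D3(BJ)/def2-SVP in the gas phase, the energies are given in electronic energy and a barrier is counted from the complex of the two partners, unless something else is named. The path computed for this step runs through the exo saddle point. Charges are IAO charges and bond orders are Wiberg bond orders in the IAO basis. The path has a single stage.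

Now look at the pairs N2, C3 and N7, C6: once 24% of the stretch of the path in which the bonds change lies behind, the electronic energy at B3LYP-D3(BJ)/def2-SVP in the gas phase has come to 12.1 kcal/mol above the complex of the two partners; N2-C3 measures 2.37 Å (bond order 0.14), N7-C6 measures 2.44 Å (0.14).

Where does the transition state lie? 46% of the stretch of the path in which the bonds change lies before the transition state.

How far have the bonds come there? Judged by how far the bond changes have come at the transition state, 36% on average (under 40% early, over 60% late), the transition state is early; the per cent of the stretch says where it lies on the way, which is another measure.

How high is this transition state? The calculation gives a barrier of 15.4 kcal/mol above the complex of the two partners, in electronic energy at B3LYP-D3(BJ)/def2-SVP in the gas phase. Beside it stands a barrier of 18.3 kcal/mol above the complex of the two partners, in electronic energy at ωB97M-V/def2-TZVP//B3LYP-D3(BJ)/def2-SVP in the gas phase.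

Look again at N2-C3 and N7-C6: once 76% of the stretch of the path in which the bonds change lies behind, the electronic energy at B3LYP-D3(BJ)/def2-SVP in the gas phase has come to 1.4 kcal/mol above the complex of the two partners; N2-C3 measures 1.75 Å (bond order 0.75), N7-C6 measures 1.88 Å (0.73).

The path goes on beyond the point at 76% of that stretch: the energy there is still 33.1 kcal/mol above the minimum at the product end of the path. The step as a whole comes with a -31.7 kcal/mol reaction energy between the minima at the two ends of the path, in electronic energy at B3LYP-D3(BJ)/def2-SVP in the gas phase.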